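`C[N+:1](C)([CH2-:4])[CH2:6][CH3:2]`

The question is what a trifluoromethyl group on C2 does to the barrier of the step `C[N+:1](C)([CH2-:4])[CH2:6][CH3:2]>>C[N:1](C)[CH3:4].[CH2:6]=[CH2:2]`.

In the hydrogen member, `[CH2-:4][N+:1](C)(C)[CH2:6][CH3:2]`, the nitrogen N1 carries a formal positive charge and bears two methyl groups, the methylene C4 with its formal negative charge, and an ethyl chain joined through C6. C2 is the end carbon of that chain and holds H2. As drawn, H2-C4 forms, H2-C2 breaks and C6-N1 breaks, while C2-C6 rises to a double bond, leaving an amine and an alkene. In the trifluoromethyl member, `[CH2-:4][N+:1](C)(C)[CH2:6][CH2:2]C(F)(F)F`, the trifluoromethyl group replaces one hydrogen on C2, and the rest of the molecule stays as drawn. The change sits directly on a reacting atom, the carbon that gives up H2 and ends up doubly bonded to C6.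

From the structures one would expect the trifluoromethyl group to make H2 more acidic and to stabilise negative charge developing on C2. The forecaster reasoned that this should outweigh two smaller effects: a less stabilised product alkene, and fluorine lone pairs near the cationic nitrogen that would lower the reactant. The forecaster concluded that the trifluoromethyl member should have the lower barrier, and it guessed how wide the gap would be.

Barriers are counted from the reactant at its lowest located minimum; unless something else is named they are given in electronic energy, in the gas phase, at ωB97M-V/def2-TZVP//B3LYP-D3(BJ)/def2-SVP. Turning to the two barriers, the blind forecast that the trifluoromethyl member would have the lower barrier holds: the barrier in electronic energy above the reactant at its lowest located minimum at ωB97M-V/def2-TZVP//B3LYP-D3(BJ)/def2-SVP in the gas phase for the trifluoromethyl member, 8.3 kcal/mol, is lower than that for the hydrogen member, 16.6 kcal/mol. In the calculation, the barrier in electronic energy above the reactant at its lowest located minimum at ωB97M-V/def2-TZVP//B3LYP-D3(BJ)/def2-SVP in the gas phase of the trifluoromethyl member lies 8.3 kcal/mol below that of the hydrogen member. As for the size of the gap, the blind forecast of 3.0 kcal/mol for the gap by which the trifluoromethyl member would lie below the other, both barriers taken in electronic energy above the reactant at its lowest located minimum at ωB97M-V/def2-TZVP//B3LYP-D3(BJ)/def2-SVP in the gas phase, came out 5.3 kcal/mol too small.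

Each transition state is now taken bond by bond. Bond orders are Wiberg bond orders in the IAO basis and charges are IAO charges, at B3LYP-D3(BJ)/def2-SVP. The transition state is early in both members. The group stands on C2. The bond to ask about next is H2-C2, and with it H2-C4, the two bonds that carry H2 from one carbon to the other. The hydrogen member shows lengths of 2.18 Å for H2-C4 and 1.13 Å for H2-C2 and 1.98 Å for C6-N1 at the transition state of the hydrogen member. The trifluoromethyl member shows lengths of 2.20 Å for H2-C4 and 1.12 Å for H2-C2 and 1.80 Å for C6-N1 at the transition state of the trifluoromethyl member. Across the pair, the two members are about the same in the H2-C4 distance and the H2-C2 distance, all at the transition state.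

Progress along the bonds is the next point. H2-C2 and H2-C4 are about equally far along at the transition state of the hydrogen member, and at the transition state of the hydrogen member, C6-N1 is further along than H2-C4. At the transition state of the trifluoromethyl member, H2-C2 and H2-C4 are about equally far along, and at the transition state of the trifluoromethyl member, H2-C4 is less advanced than C6-N1.

The remaining bond, C6-N1, has its carbon joined to C2, the atom that bears the group. At that bond, C6-N1 at the transition state of the hydrogen member, 1.98 Å, is longer than that bond at the transition state of the trifluoromethyl member, 1.80 Å.

The charges on the reacting atoms set the two members side by side as well. At the carbon that bears the group, the charge on C2 at the transition state of the trifluoromethyl member, -0.30 e, is more positive than that at the transition state of the hydrogen member, -0.39 e. At the carbon that receives H2, the charge on C4 at the transition state of the trifluoromethyl member, -0.57 e, is more negative than that at the transition state of the hydrogen member, -0.49 e. At the nitrogen, the charge on N1 at the transition state of the trifluoromethyl member, 0.07 e, is more positive than that at the transition state of the hydrogen member, 0.04 e.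

For the step as a whole, the reaction energy in electronic energy between the separate, relaxed molecules of the two sides at ωB97M-V/def2-TZVP//B3LYP-D3(BJ)/def2-SVP in the gas phase for the hydrogen member, -34.8 kcal/mol, is higher than that for the trifluoromethyl member, -36.3 kcal/mol.

Does the barrier go along with the C6-N1 distance at the transition state in this pair?

In this pair the lower barrier in electronic energy above the reactant at its lowest located minimum at ωB97M-V/def2-TZVP//B3LYP-D3(BJ)/def2-SVP in the gas phase goes with the shorter C6-N1 distance at the transition state.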